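`CO[c:2]1[cH:1][cH:8]o[cH:5]1.O=C(C(F)(F)F)[CH:6]=[CH2:4]>>CO[C:2]1=[CH:1][C@H:8]2O[C@@H:5]1[C@@H:6](C(=O)C(F)(F)F)[CH2:4]2`

`Br[c:2]1[cH:1][cH:8]o[cH:5]1.O=C(C(F)(F)F)[CH:6]=[CH2:4]>>O=C(C(F)(F)F)[C@@H:6]1[C@H:5]2O[C@H:8]([CH:1]=[C:2]2Br)[CH2:4]1`

As drawn, from left to right, either reaction is a Diels-Alder reaction.

What stays the same in both reactions is the dienophile, a vinyl ketone: its carbon-carbon double bond C4-C6 ends in the methylene carbon C4, and C6 carries the trifluoroacetyl group. The diene in both the methoxy member and the bromo member is a furan ring, whose oxygen is bonded to C5 and C8, with C2 and C1 lying between those two carbons. Two bonds form, C8-C4 and C5-C6, and no bond breaks outright. Within the furan ring, C8-C1 and C2-C5 each drop to a single bond, while C1-C2 rises to a double bond. On the dienophile, C4-C6 drops to a single bond.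

The one group that is changed stands on C2. The methoxy member has a methoxy group there, bonded through its oxygen, and the bromo member has a bromine atom. C2 itself receives no new bond from the dienophile; it is next to C5, which does. Both products are bicyclic: a six-membered carbocycle of C1, C2, C5, C6, C4 and C8, bridged across C5 and C8 by the former furan oxygen. The trifluoroacetyl group remains on C6, and the methoxy group or bromine atom remains on C2, now an alkene carbon.

Which barrier is the lower is said only for gaps over 1.0 kcal/mol; each structure is the one optimised at B3LYP-D3(BJ)/def2-SVP, whatever the level of its energy; electronic energy and the gas phase apply to every barrier here; either member's barrier starts from the separated molecules. At M06-2X/def2-TZVP, the methoxy member has a barrier of 8.2 kcal/mol and the bromo member one of 12.5 kcal/mol: the methoxy member has the lower barrier, by 4.3 kcal/mol. At ωB97M-V/def2-TZVP the barrier is 8.7 kcal/mol for the methoxy member and 13.0 kcal/mol for the bromo member: the methoxy member has the lower barrier, by 4.3 kcal/mol. With the change of level the methoxy member's barrier moves by +0.5 kcal/mol and the bromo member's by +0.5 kcal/mol; the gap, the bromo member's barrier less the methoxy member's, stays at +4.3 kcal/mol: unchanged to the tenth. Among 3,577 counted pairs that 3,821 reactions of the class form, the same change of level moves a barrier by 0.8 kcal/mol in the median and a pair's gap by 0.2 kcal/mol, sizes without sign; eight of ten gaps move by 0.3 kcal/mol or less; of the 1,957 pairs whose gap is called at M06-2X/def2-TZVP, the order at ωB97M-V/def2-TZVP is the same in 1,832, the reverse in none and too close to call in 125; this pair is among those counted. If a further pair of this class is in question, the gap at M06-2X/def2-TZVP stands for the gap at ωB97M-V/def2-TZVP, give or take 0.3 kcal/mol in eight cases of ten; a single barrier is another matter: its median move, 0.8 kcal/mol, is at least twice the gap's, 0.2 kcal/mol; these numbers are on the change of level alone, not on how true either level is. This pair's own move of the gap, 0.0 kcal/mol, lies within the 0.3 kcal/mol that covers eight cases of ten; and the order stands: the lower barrier is the methoxy member's at M06-2X/def2-TZVP and at ωB97M-V/def2-TZVP.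

How often such an estimate holds was counted on some computed cases of the class; for further cases it may hold less often.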